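`O[CH:1]=[O:5].[H]/N=[C:4](/C)[O:2]C`

Question: what does changing the group on C1 from hydroxy to amino do to the barrier and to the transition state of this four-centre exchange?

Begin with the structures as drawn. The hydroxy member is `O[CH:1]=[O:5].[H]/N=[C:4](/C)[O:2]C>>[H]/N=[C:4](/C)[O:5][CH:1](O)[O:2]C`, and the amino member is `[H]/N=[C:4](/C)[O:2]C.N[CH:1]=[O:5]>>[H]/N=[C:4](/C)[O:5][CH:1](N)[O:2]C`. One reactant, `[H]/N=[C:4](/C)[O:2]C`, is common to both; in it C4 carries an imine nitrogen, a methyl group and the methoxy oxygen O2. The other reactant holds the carbonyl group made of C1 and O5, and C1 bears a hydrogen and the group that varies. The varied group sits directly on an atom that gains a bond. Between reactants and product O2-C1 forms, C4-O5 forms, C4-O2 breaks, and C1-O5 drops to a single bond. At the transition state the reacting atoms form a ring of four atoms.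

The forecaster reasoned that an amino group donates strongly into the carbonyl group and that C1 would then accept the incoming O2 poorly. It reasoned that making C1 tetrahedral would give up this stabilisation, and that a hydroxy group should donate more weakly and give up less. The forecaster thought that the amide oxygen might attack C4 somewhat better, but it judged that the bond forming at C1 would be the more demanding one. The forecaster expected the hydroxy member to have the lower barrier, with a moderate gap.

A word on conventions: what follows is electronic energy at B3LYP-D3/TZVP in the gas phase wherever nothing else is named, with each barrier counted from the separate reactants, each as the data set optimised it on its own. The energies are the RGD1 data set's own, at B3LYP-D3/TZVP; the set assigned each saddle point to its reaction with a trained classifier and reports no path followed from any of them at a DFT level; bond orders and charges are ours, at B3LYP-D3(BJ)/def2-SVP on the data set's geometries. On which member it is: the blind forecast that the hydroxy member would have the lower barrier holds: the barrier in electronic energy at B3LYP-D3/TZVP in the gas phase (above the separate reactants, each as the data set optimised it on its own) for the hydroxy member, 48.0 kcal/mol, is lower than that for the amino member, 54.1 kcal/mol. The barrier in electronic energy at B3LYP-D3/TZVP in the gas phase (above the separate reactants, each as the data set optimised it on its own) of the hydroxy member lies 6.1 kcal/mol below that of the amino member. As for the size of the gap, the blind forecast of 3.0 kcal/mol for the gap by which the hydroxy member would lie below the other, both barriers taken in electronic energy at B3LYP-D3/TZVP in the gas phase (above the separate reactants, each as the data set optimised it on its own), came out 3.1 kcal/mol too small.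

Now the two transition states, bond by bond. For what follows, the bond orders are of Wiberg's kind, in the IAO basis and the charges are IAO charges, at B3LYP-D3(BJ)/def2-SVP on the data set's geometries. The varied group stands on C1. The bond to ask about at once is O2-C1, and in the optimised structures O2-C1 at the transition state of the amino member, 1.93 Å, is longer than that bond at the transition state of the hydroxy member, 1.68 Å. The other new bond is C4-O5, where C4-O5 at the transition state of the amino member, 1.81 Å, is shorter than that bond at the transition state of the hydroxy member, 1.97 Å. For the breaking bond the calculation finds that C4-O2 at the transition state of the amino member, 1.89 Å, is longer than that bond at the transition state of the hydroxy member, 1.84 Å.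

Within the hydroxy member, at the transition state of the hydroxy member, C4-O5 is less advanced than O2-C1, and at the transition state of the hydroxy member, C4-O2 is further along than C4-O5. Within the amino member, C4-O2 is further along than O2-C1 at the transition state of the amino member, and C4-O2 is further along than C4-O5 at the transition state of the amino member. On the position of the saddle point: the transition state is central in both members.

The charges on the four ring atoms come next. On the substituted carbon, the charge on C1 at the transition state of the amino member, 0.37 e, is more negative than that at the transition state of the hydroxy member, 0.46 e. On its carbonyl oxygen, the charge on O5 at the transition state of the amino member, -0.47 e, is more positive than that at the transition state of the hydroxy member, -0.57 e. On the imidate carbon, the charge on C4 at the transition state of the amino member, 0.40 e, and that at the transition state of the hydroxy member, 0.40 e, are about the same, and on the methoxy oxygen, the charge on O2 at the transition state of the hydroxy member, -0.39 e, is more positive than that at the transition state of the amino member, -0.50 e.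

For the product side, the reaction energy in electronic energy at B3LYP-D3/TZVP in the gas phase (between the molecules of the two sides, each as the data set optimised it on its own) for the amino member, 5.4 kcal/mol, is higher than that for the hydroxy member, -5.0 kcal/mol.

Which distance at the transition state goes with the barrier in this pair?

In this pair the lower barrier in electronic energy at B3LYP-D3/TZVP in the gas phase goes with the longer C4-O5 distance at the transition state.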